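Two groups sit on the five-membered ring in `COC(=O)C[C:7]1=[CH:6][C@H:4]([SiH3:1])[CH:3]=[CH:9]1>>COC(=O)C[C:7]1=[CH:9][C@@H:3]([SiH3:1])[CH:4]=[CH:6]1`: a silyl group and a methylene arm that ends in the ester group. The silyl group stands on C4, whose ring neighbours are C3 and C6. The arm stands on C7, which is bonded to C6 and C9 and carries no hydrogen. Right of the arrow the silyl group stands on C3, and the arm keeps its place on C7. With the labels dropped, the two sides are mirror images.

Which bonds change? Si1-C4 breaks and Si1-C3 forms. Around the ring, C4-C6 and C9-C7 rise to double bonds, while C3-C9 and C7-C6 drop to single bonds.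

As drawn, from left to right, this step is a [1,5]-sigmatropic shift of a silyl group around a cyclopentadiene ring.

How high is the barrier to this shift, what energy separates the two sides, and what does each level of theory give for these two quantities? The saddle point and the minima on both sides were optimised at B3LYP-D3(BJ)/def2-SVP, and every other level here is a single point on those structures. The level is B3LYP-D3(BJ)/def2-SVP in the gas phase and the energies are given in electronic energy, unless something else is named; a barrier is counted from the reactant at its lowest located minimum.

What comes out at the level of the optimisation? The calculation gives a 14.0 kcal/mol barrier in electronic energy above the reactant at its lowest located minimum at B3LYP-D3(BJ)/def2-SVP in the gas phase. Between the two sides it finds a reaction energy of 0.0 kcal/mol in electronic energy between the separate, relaxed molecules of the two sides at B3LYP-D3(BJ)/def2-SVP in the gas phase.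

What happens when the functional stays and the basis set changes? That single point yields a 14.0 kcal/mol barrier in electronic energy above the reactant at its lowest located minimum at B3LYP-D3(BJ)/6-31G(d)//B3LYP-D3(BJ)/def2-SVP in the gas phase. For the two sides it yields a reaction energy of 0.0 kcal/mol in electronic energy between the separate, relaxed molecules of the two sides at B3LYP-D3(BJ)/6-31G(d)//B3LYP-D3(BJ)/def2-SVP in the gas phase. Set against B3LYP-D3(BJ)/def2-SVP, B3LYP-D3(BJ)/6-31G(d)//B3LYP-D3(BJ)/def2-SVP moves the barrier, counted from the reactant at its lowest located minimum, by 0.0 kcal/mol, which counts as about the same, both in electronic energy in the gas phase.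

Two levels now share another functional, each with its own basis set. What do they give? The first of the pair, M06-2X/6-31G(d), comes to a 12.0 kcal/mol barrier in electronic energy above the reactant at its lowest located minimum at M06-2X/6-31G(d)//B3LYP-D3(BJ)/def2-SVP in the gas phase. Its energy for the two sides is a reaction energy of 0.0 kcal/mol in electronic energy between the separate, relaxed molecules of the two sides at M06-2X/6-31G(d)//B3LYP-D3(BJ)/def2-SVP in the gas phase. Set against B3LYP-D3(BJ)/def2-SVP, M06-2X/6-31G(d)//B3LYP-D3(BJ)/def2-SVP lowers the barrier, counted from the reactant at its lowest located minimum, by 2.0 kcal/mol, both in electronic energy in the gas phase. The second of the pair, M06-2X/6-311+G(d,p), comes to a 12.4 kcal/mol barrier in electronic energy above the reactant at its lowest located minimum at M06-2X/6-311+G(d,p)//B3LYP-D3(BJ)/def2-SVP in the gas phase. Here the two sides are separated by a reaction energy of 0.0 kcal/mol in electronic energy between the separate, relaxed molecules of the two sides at M06-2X/6-311+G(d,p)//B3LYP-D3(BJ)/def2-SVP in the gas phase. Set against B3LYP-D3(BJ)/def2-SVP, M06-2X/6-311+G(d,p)//B3LYP-D3(BJ)/def2-SVP lowers the barrier, counted from the reactant at its lowest located minimum, by 1.6 kcal/mol, both in electronic energy in the gas phase.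

Two levels remain, each with a functional of its own. What does PBE0-D3(BJ)/def2-SVP give? The saddle point stands at an 11.6 kcal/mol barrier in electronic energy above the reactant at its lowest located minimum at PBE0-D3(BJ)/def2-SVP//B3LYP-D3(BJ)/def2-SVP in the gas phase. The two sides have a reaction energy of 0.0 kcal/mol in electronic energy between the separate, relaxed molecules of the two sides at PBE0-D3(BJ)/def2-SVP//B3LYP-D3(BJ)/def2-SVP in the gas phase. Set against B3LYP-D3(BJ)/def2-SVP, PBE0-D3(BJ)/def2-SVP//B3LYP-D3(BJ)/def2-SVP lowers the barrier, counted from the reactant at its lowest located minimum, by 2.4 kcal/mol, both in electronic energy in the gas phase.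

And ωB97M-V/def2-TZVP? The last single point has a 12.7 kcal/mol barrier in electronic energy above the reactant at its lowest located minimum at ωB97M-V/def2-TZVP//B3LYP-D3(BJ)/def2-SVP in the gas phase. For the two sides it has a reaction energy of 0.1 kcal/mol in electronic energy between the separate, relaxed molecules of the two sides at ωB97M-V/def2-TZVP//B3LYP-D3(BJ)/def2-SVP in the gas phase. Set against B3LYP-D3(BJ)/def2-SVP, ωB97M-V/def2-TZVP//B3LYP-D3(BJ)/def2-SVP lowers the barrier, counted from the reactant at its lowest located minimum, by 1.3 kcal/mol, both in electronic energy in the gas phase.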